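In `[O:5]=[CH:9]C(O)O[CH2:7]O` the carbon C7 bears a hydroxyl group, the hydrogen H7 and an ether oxygen. Across that ether oxygen stands a carbon with a hydroxyl group of its own, and this carbon holds the aldehyde carbon C9, which is doubly bonded to O5. With its labels the step is `OC(O[CH2:7]O)[CH:9]=[O:5]>>OC1O[CH:7](O)[CH:9]1[OH:5]`.

Which bonds must change to reach `OC1O[CH:7](O)[CH:9]1[OH:5]`? C7-C9 forms, and a ring of four atoms closes: C7, the ether oxygen, the hydroxyl-bearing carbon and C9. C7-H7 breaks and O5-H7 forms, so the aldehyde oxygen ends as a hydroxyl group. C9-O5 drops to a single bond.

What shape does the saddle point take? The reacting atoms C7, H7, O5 and C9 form a ring of four atoms there. The saddle point and the minima on both sides of it were optimised at B3LYP-D3(BJ)/def2-SVP; every other level is a single point on those structures.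

How high is the barrier at the level of the geometries? A convention is needed before any energy: barriers are counted from the minimum at the reactant end of the path; unless something else is named they are given in electronic energy, in the gas phase, at B3LYP-D3(BJ)/def2-SVP. For the passage of H7 and the closing of C7-C9 the calculation finds an 87.3 kcal/mol barrier in electronic energy above the minimum at the reactant end of the path at B3LYP-D3(BJ)/def2-SVP in the gas phase. Between the two ends of the path there is a reaction energy in electronic energy between the minima at the two ends of the path at B3LYP-D3(BJ)/def2-SVP in the gas phase that comes to 6.6 kcal/mol.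

What stands there once the dispersion term is left out of the level's name? The single points yield an 87.2 kcal/mol barrier in electronic energy above the minimum at the reactant end of the path at B3LYP/def2-SVP//B3LYP-D3(BJ)/def2-SVP in the gas phase. Set against the starting level, going from B3LYP-D3(BJ)/def2-SVP to B3LYP/def2-SVP//B3LYP-D3(BJ)/def2-SVP, in electronic energy in the gas phase, moves the barrier, counted from the minimum at the reactant end of the path, by 0.1 kcal/mol, which counts as about the same. The product end comes with a reaction energy in electronic energy between the minima at the two ends of the path at B3LYP/def2-SVP//B3LYP-D3(BJ)/def2-SVP in the gas phase that comes to 6.2 kcal/mol.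

And what of the third level? Here the computed value is an 88.1 kcal/mol barrier in electronic energy above the minimum at the reactant end of the path at M06-2X/def2-TZVP//B3LYP-D3(BJ)/def2-SVP in the gas phase, beside a reaction energy in electronic energy between the minima at the two ends of the path at M06-2X/def2-TZVP//B3LYP-D3(BJ)/def2-SVP in the gas phase that comes to 3.5 kcal/mol. As for the shift, going from B3LYP-D3(BJ)/def2-SVP to M06-2X/def2-TZVP//B3LYP-D3(BJ)/def2-SVP, in electronic energy in the gas phase, moves the barrier, counted from the minimum at the reactant end of the path, by 0.8 kcal/mol, which counts as about the same.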